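The step as drawn is `[CH2:1]=[CH:7]COc1[c:5]ccc(c1C(=O)N[C@@H]1C[C@H]2CCC[C@@H](C)N2CC1)F>>[c:5]12ccc(c(c2OC[C@H:7]1[CH2:1])C(N[C@H]1CCN2[C@@H](C1)CCC[C@H]2C)=O)F`. C5 is an aryl ring carbon that carries an unpaired electron and no substituent. One ring neighbour of C5 is a carbon bearing hydrogen. The other neighbour carries the oxygen of the allyl ether. Next to that oxygen-bearing carbon stands the carbon with the amide group, and beyond it the carbon with fluorine. The amide nitrogen carries a fused two-ring amine with a methyl group, and none of its atoms is labelled as reacting.

In the allyl chain, the oxygen is bound to a methylene group, which carries C7. C7 bears one hydrogen and is double-bonded to C1, the terminal methylene group.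

Which bonds change? C7-C5 forms, and C1-C7 turns into a single bond. C1 stands outside the new ring, as a methylene group with the unpaired electron.

The change drawn is a closure of a five-membered ring by an aryl radical onto an allyl group.

How far apart are the two carbons of the new bond at the transition state, and how much has the double bond stretched there? The optimised structure shows a C7-C5 separation of 2.32 Å in the transition state, together with C1-C7 of length 1.34 Å at the saddle.

What do the two neighbouring minima show for comparison? The reactant has C1-C7 measuring 1.32 Å at the reactant end of the path. The product has a C1-C7 length of 1.48 Å in the path's last minimum, alongside C7-C5 at 1.52 Å at the product end of the path.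

How large is the barrier, and where does the step finish? For the energies, the zero is the starting minimum, with gas-phase free energy (Grimme's treatment of low modes, at 298 K and 1 atm). The energies and geometries are those of the neural network potential OrbMol v2.

The calculation gives a barrier that comes to 2.8 kcal/mol. The balance of the step is a reaction energy of -34.1 kcal/mol between the two end minima. A single starting conformer underlies the barrier. The potential was trained to match ωB97M-V with def2-TZVPD.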